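Question: what does the step `C=[C:7]([NH:2][O:1]C)[N:8](C)N>>C=[C:7]([O:1]C)[NH:2][N:8](C)N` cost, and what does its transition state look like?

The forecaster pictured a swap of two groups between neighbouring atoms. It thought that both moves would be coupled in one cyclic transition state.

The drawn structures give the bookkeeping. In the reactant C7 carries the methylene end, N2 and N8. N2 carries the methoxy oxygen O1, and N8 carries a methyl group and an amino group. In the product C7 carries the methylene end, O1 and N2, and N8 is bonded to N2. C7 and N2 stay joined. N8-N2 and C7-O1 form; N8-C7 and N2-O1 break.

The forecaster argued that such a swap would be costly. It reasoned that the ring of reacting atoms would force poor orbital overlap and that two partial bonds would have to stretch at once. Some relief was expected from the weak N2-O1 bond, which should be cheap to stretch. The forecaster also thought that lone pairs on O1 and N8 could take part in bonding to C7 and N2. To the forecaster the methylene end would keep C7 trigonal and let it accept partial bonding from O1. The forecaster guessed a figure for the barrier by weighing these costs against this relief.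

A weak nitrogen-oxygen bond and a carbon-nitrogen bond would be traded for a stronger carbon-oxygen bond and a nitrogen-nitrogen bond. The forecaster reasoned that this trade would place the transition state roughly midway along the path. It expected N2-O1 to be stretched past its normal length at that point, and it expected the forming N8-N2 bond to be still long. The forecaster judged that bond making and bond breaking would balance, which would make the transition state central.

The calculation starts from the reactant. Its optimised structure has N8-C7 at 1.41 Å at the reactant end of the path and N2-O1 at 1.40 Å. The saddle point connecting the two ends carries a single imaginary frequency of 941i cm-1. Take the bond to the departing oxygen: the transition state has N2-O1 at 2.11 Å at the transition state. The forecast of 1.80 Å for N2-O1 is 0.31 Å shorter than the calculated value. Next comes the partner bond, with N8-N2 at 1.71 Å. The forecast of 1.95 Å for N8-N2 is 0.24 Å longer than the calculated value. The remaining two bonds, both at C7, complete the geometry with C7-O1 at 2.09 Å and N8-C7 at 1.72 Å.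

The motion across the saddle involves all of these bonds. At C7, of the stretching of the four forming and breaking bonds in the imaginary mode, C7-O1 makes up 34%, and of the stretching of the four forming and breaking bonds in the imaginary mode, N8-C7 makes up 34%. For the other two, of the stretching of the four forming and breaking bonds in the imaginary mode, N8-N2 makes up 19%, and of the stretching of the four forming and breaking bonds in the imaginary mode, N2-O1 makes up 14%.

The next question concerns the bonding at the saddle point, and charges are IAO charges and bond orders are Wiberg bond orders in the IAO basis, at B3LYP-D3(BJ)/def2-SVP. Of the two bonds present only in the product, the bond order of N8-N2 at the transition state, 0.62, is larger than that of C7-O1, 0.22. Of the two bonds present only in the reactant, the bond order of N8-C7 at the transition state, 0.54, is larger than that of N2-O1, 0.22. In terms of progress, N8-N2 has made 61% of its change in bond order at the transition state, and C7-O1 has made 20% of its change in bond order. For the other pair, N8-C7 has made 50% of its change in bond order, and N2-O1 has made 81% of its change in bond order. The four forming and breaking bonds have made 53% of their change in bond order on average, and the calculation reports a synchronicity of 0.78 at the transition state. As to where the saddle point lies on the path, the blind forecast that the transition state would be central holds: this is a central transition state.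

The path runs in one stage. As for the sequence within it, along the path N8-N2 changes before C7-O1, and along the path N2-O1 changes before C7-O1. Along the path C7-O1 lags behind N8-C7.

The charges on the oxygen complete the account of the bonding. The reactant end has a charge of -0.31 e on O1 at the reactant end of the path, and the transition state has a charge of -0.63 e on O1 at the transition state. The same pair of points for the migrating nitrogen gives a charge of -0.12 e on N8 at the reactant end of the path and a charge of -0.04 e on N8 at the transition state.

The energy remains. Barriers are counted from the minimum at the reactant end of the path; unless something else is named they are given in electronic energy, in the gas phase, at ωB97M-V/def2-TZVP//B3LYP-D3(BJ)/def2-SVP. The step comes with a reaction energy in electronic energy between the minima at the two ends of the path at ωB97M-V/def2-TZVP//B3LYP-D3(BJ)/def2-SVP in the gas phase that comes to -12.6 kcal/mol. For the climb to the saddle point the calculation gives a barrier of 97.2 kcal/mol in electronic energy above the minimum at the reactant end of the path at ωB97M-V/def2-TZVP//B3LYP-D3(BJ)/def2-SVP in the gas phase. The blind forecast of 42.0 kcal/mol for the barrier in electronic energy above the minimum at the reactant end of the path at ωB97M-V/def2-TZVP//B3LYP-D3(BJ)/def2-SVP in the gas phase lies 55.2 kcal/mol under the calculated value.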